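`C1CC[CH:9]=[N+:4]([O-:1])C1.C[C:7]#[C:5]CO>>C[C:7]1=[C:5](CO)[O:1][N:4]2CCCC[C@H:9]21`

`C1CC[CH:9]=[N+:4]([O-:1])C1.CC[C:5]#[C:7]C>>CC[C:5]1=[C:7](C)[C@@H:9]2CCCC[N:4]2[O:1]1`

Taken from left to right as drawn, each of the two reactions is a 1,3-dipolar cycloaddition of a nitrone to an alkyne.

The single change between the two structures is the group on C5: a hydroxymethyl group in the hydroxymethyl member, an ethyl group in the ethyl member. On the left-hand side of each reaction stand two separate molecules. One is common to both members, `[O-:1][N+:4]1=[CH:9]CCCC1`, a six-membered ring with N4 as a ring atom; N4 carries a positive formal charge, the exocyclic O1 a negative one, and C9 is the ring carbon double-bonded to N4. The other is the alkyne, `C[C:7]#[C:5]CO` in the hydroxymethyl member and `C[C:7]#[C:5]CC` in the ethyl member, with its triple bond between C5 and C7. On the right-hand side stands one molecule in each member, with no formal charges. Two bonds are new there: C9-C7 and O1-C5. C9-N4 drops to a single bond, and C7-C5 is a double bond. The new bonds close a five-membered ring of O1, N4, C9, C7 and C5, fused to the six-membered ring along N4-C9. The changed group stands directly on C5, one of the atoms whose bonds change: on the left on an alkyne carbon, on the right on a ring carbon bonded to O1.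

Lower means further towards the negative; at 1.0 kcal/mol or less apart, two reaction energies are too close to call; both reaction energies are defined alike: the difference between the separate, relaxed molecules of the two sides, with the left-hand side subtracted; the structures of reactants and products were optimised once, at B3LYP-D3(BJ)/def2-SVP, and both levels use them; what is compared throughout is the electronic reaction energy in the gas phase.

At B3LYP-D3(BJ)/def2-SVP, -48.1 kcal/mol is computed as the reaction energy of the hydroxymethyl member, -46.9 kcal/mol as that of the ethyl member, so that the hydroxymethyl member lies 1.2 kcal/mol lower.

Taken at ωB97M-V/def2-TZVP, the reaction energy is -48.6 kcal/mol in the hydroxymethyl member's case and -47.5 kcal/mol in the ethyl member's; the difference comes to 1.1 kcal/mol, and the lower value belongs to the hydroxymethyl member.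

Run the ethyl member's reaction forwards and the hydroxymethyl member's backwards, on paper: the energy of that exchange is the ethyl member's reaction energy less the hydroxymethyl member's.

Between B3LYP-D3(BJ)/def2-SVP and ωB97M-V/def2-TZVP the shifts in reaction energy are -0.5 kcal/mol for the hydroxymethyl member, -0.6 kcal/mol for the ethyl member: the difference goes from +1.2 kcal/mol to +1.1 kcal/mol, a change of 0.1 kcal/mol.

From 451 reactions of this class 474 pairs were formed and counted: a reaction energy shifts by 1.0 kcal/mol in the median, a difference by 0.7 kcal/mol (sizes only); eight in ten differences change by 1.9 kcal/mol at most; 310 pairs can be ranked at B3LYP-D3(BJ)/def2-SVP, and at ωB97M-V/def2-TZVP the ranking is unchanged in 280, reversed in 1 and lost, as too close, in 29; this pair was itself counted for the class.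

For one more pair from the class, estimate the difference at ωB97M-V/def2-TZVP by the one at B3LYP-D3(BJ)/def2-SVP; eight times out of ten the two lie within 1.9 kcal/mol; of the 310 ranked pairs the ranking survives in 280; single reaction energies are shifted more, but less than twice as much: 1.0 kcal/mol against 0.7 kcal/mol in the median; the counts compare one setting with the other and give no verdict on either level.

Carried over unchanged, this pair's difference would be off by 0.1 kcal/mol, within the 1.9 kcal/mol allowed; at B3LYP-D3(BJ)/def2-SVP as at ωB97M-V/def2-TZVP, the lower reaction energy belongs to the hydroxymethyl member.

How often such an estimate holds was counted on some computed cases of the class; for further cases it may hold less often.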